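In `C=[C:4]([N:9]=[C:6](C)C)[C:8](N)=O>>C=[C-:4][N+:9]([C:8](N)=O)=[C:6](C)C`, the bonds at stake are C8-N9, which has to be made, and C8-C4, which has to be broken. The steps classed with this one are steps that start from one molecule, taken from two public data sets and computed anew; they share one pattern of bonds with it: a carbon-nitrogen bond forms and a carbon-carbon bond breaks. Of a structure only the changing bonds, and which of them have an atom in common, decide on membership; 10 non-hydrogen atoms is the largest member's size.

What is the starting molecule? It is an open-chain imine with a primary amide group on its alkene carbon. C4 has three neighbours: a methylene end, joined to it by a double bond, the nitrogen N9, joined by a single bond, and the carbonyl carbon C8. C8 carries the oxygen and the amino group of the amide. N9 has two neighbours, C4 and C6, and its bond to C6 is drawn double. C6 carries two methyl groups.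

Where do the reacting atoms stand to one another? C4 and N9 are directly bonded, so the amide group shifts from one atom to its neighbour, and C8 arrives at N9 with its oxygen and amino group unchanged.

What is new in the product? The bond C8-N9 is new. N9 now has three neighbours, C4, C6 and C8, and bears a formal positive charge. C4 now has two neighbours, the methylene end and N9, and bears a formal negative charge. The two formal charges stand on adjacent atoms.

Electronic energies in the gas phase, barriers from the minimum at the reactant end of the path; both levels on geometries from B3LYP-D3(BJ)/def2-SVP.

The barrier of this step: 71.1 kcal/mol at B3LYP-D3(BJ)/def2-SVP; 74.6 kcal/mol at ωB97M-V/def2-TZVP; the move, +3.5 kcal/mol. Over 297 steps of the class, computed alike, that change has a median of -1.9 kcal/mol; its middle eight tenths run from -5.2 kcal/mol to +5.7 kcal/mol: this step lies inside that span. The class's median move, -1.9 kcal/mol, is smaller than the allowance, so it is the allowance that counts; what carries over to a next step computed alike is the barrier at B3LYP-D3(BJ)/def2-SVP plus the class's median, with an allowance of 7.6 kcal/mol, as an estimate of the barrier at ωB97M-V/def2-TZVP: the sum lay that near in eight of ten or more of the steps counted. Left as it stands, this step's 71.1 kcal/mol at B3LYP-D3(BJ)/def2-SVP lies 3.5 kcal/mol from its barrier at ωB97M-V/def2-TZVP; adding the median gives 69.2 kcal/mol and leaves 5.4 kcal/mol: within the allowance; here the barrier at B3LYP-D3(BJ)/def2-SVP taken as it is lies nearer than the sum. This step is itself among the 297 steps counted.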